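`Clc1ccc([CH:3]=[N+:5]=[N-:8])cc1.c1cc(C[C:7]#[CH:2])co1`

Start with the ring of five atoms in which the bonds change: C3, N5, N8, C7 and C2. Here is the reaction as drawn, with those labels on it: `Clc1ccc([CH:3]=[N+:5]=[N-:8])cc1.c1cc(C[C:7]#[CH:2])co1>>Clc1ccc([C@H:3]2[N:5]=[N:8][C:7](Cc3ccoc3)=[CH:2]2)cc1`. The step drawn here, read from left to right, is a 1,3-dipolar cycloaddition of a diazo compound to an alkyne.

Take the diazo compound on the left. You see C3 carrying one hydrogen and the chlorophenyl ring, and C3 is joined to N5, which is joined to the terminal N8. N5 bears the positive formal charge and N8 the negative one. Now take the alkyne. C2 is the terminal carbon with its hydrogen, and C7 is the other alkyne carbon, which bears a methylene group leading to the furan ring.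

Next, compare the two sides of the drawing. It pairs C3 with C2, and it pairs N8 with C7. C3-C2 forms and N8-C7 forms, and these two new bonds close the ring. C3-N5 drops to a single bond, and C2-C7, drawn triple on the left, is drawn double on the right. In the drawn product, you can count a ring of five atoms, with a double bond between the two nitrogens. C3 now has four different neighbours: its hydrogen, the chlorophenyl ring, N5 and C2. C7 keeps the methylene group and the furan ring attached to it.

Now follow the path from the reactant end, with two conventions in hand. Unless the sentence names something else, read every energy as electronic energy at B3LYP-D3(BJ)/def2-SVP in the gas phase and every barrier as measured from the complex of the two partners. Also, bond orders are Wiberg bond orders in the IAO basis and charges are IAO charges.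

Where does the transition state lie? The transition state comes at 31% of the stretch of the path in which the bonds change. Look there at the two pairs of atoms that the drawing joins, C3-C2 and N8-C7: 31% of the way along the stretch of the path in which the bonds change, the electronic energy at B3LYP-D3(BJ)/def2-SVP in the gas phase lies 20.8 kcal/mol above the complex of the two partners; C3-C2 measures 2.23 Å (bond order 0.30), N8-C7 measures 2.31 Å (0.25).

How high is the climb? The calculation finds a barrier of 20.8 kcal/mol in electronic energy above the complex of the two partners at B3LYP-D3(BJ)/def2-SVP in the gas phase. Right beside it stands a barrier of 22.5 kcal/mol in electronic energy above the complex of the two partners at ωB97M-V/def2-TZVP//B3LYP-D3(BJ)/def2-SVP in the gas phase.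

How far has the change in bond order gone at the transition state? At the transition state the two forming bonds stand, on average, at 26% of their change in bond order; under 40% counts as early and over 60% as late, so it is early; the per cent of the stretch measures something else, the place on the way. Along the path the bonds change in one stage.

Now turn your eye back to C3-C2 and N8-C7: 75% of the way along the stretch of the path in which the bonds change, the electronic energy at B3LYP-D3(BJ)/def2-SVP in the gas phase lies 9.7 kcal/mol below the complex of the two partners; C3-C2 measures 1.70 Å (bond order 0.88), N8-C7 measures 1.86 Å (0.76). The path goes on beyond the point at 75% of that stretch: the energy there is still 33.2 kcal/mol above the minimum at the product end of the path. The step as a whole has a -42.9 kcal/mol reaction energy in electronic energy between the minima at the two ends of the path at B3LYP-D3(BJ)/def2-SVP in the gas phase.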